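`C/[C:2](=[C:7](\N)[C:4]#N)[NH2:6]`

How far does the barrier of a step like this depend on the kind of calculation, and what do I allow for on the next one?

Look at the drawing, where C2 of the double bond carries a methyl group and the amino group of N6, and C7 carries a second amino group and the cyano group through C4: `C/[C:2](=[C:7](\N)[C:4]#N)[NH2:6]>>C[C:2]#[C:7]N.N#[C:4][NH2:6]`.

Sorted by what happens to the bonds, this step stands with steps that start from one molecule, from a public data set, recomputed alike, in which likewise a carbon-nitrogen bond forms, a carbon-carbon bond breaks, a carbon-nitrogen bond breaks and a carbon-carbon double bond becomes a triple bond.

Membership goes by the changing bonds and by which of them share an atom, not by what else the molecule bears; the largest member has 10 non-hydrogen atoms.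

The reactant is one open-chain alkene, and the products are two molecules: an amino-substituted propyne and cyanamide. Four bonds take part, all of them among the atoms C2, C7, C4 and N6. N6 changes partner: C2-N6 breaks and N6-C4 forms, which carries that amino group from the alkene carbon onto the cyano carbon. C7-C4 breaks in the same step, and the cyano carbon departs from the chain with N6 on it. C7-C2 rises to a triple bond. New in the products are that triple bond, with the methyl group on C2 and the amino group on C7 at its two ends, and the bond N6-C4 of cyanamide. At the saddle point the reacting atoms stand in a ring of four atoms.

On geometries from B3LYP-D3(BJ)/def2-SVP throughout: electronic energies in the gas phase, with barriers from the minimum at the reactant end of the path.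

At B3LYP-D3(BJ)/def2-SVP this step's barrier is 84.3 kcal/mol, at ωB97M-V/def2-TZVP 90.8 kcal/mol: a move by +6.5 kcal/mol.

Of its class 56 steps are computed alike: for them that move has a median of +0.5 kcal/mol, and eight of ten lie between -3.4 kcal/mol and +5.5 kcal/mol: this step lies over the upper end of that span.

The class's median move is small, +0.5 kcal/mol, so it is the allowance that counts; take the barrier at B3LYP-D3(BJ)/def2-SVP of a next step computed alike and add the median of its class; the barrier at ωB97M-V/def2-TZVP should lie within 5.0 kcal/mol of that: in the class itself that held for eight of ten or more of the steps.

If nothing is added, this step's barrier at B3LYP-D3(BJ)/def2-SVP is 6.5 kcal/mol off the one at ωB97M-V/def2-TZVP; the class's median added gives a sum of 84.8 kcal/mol, 6.0 kcal/mol away: outside the allowance.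

This step belongs to the 56 steps counted.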